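`COC(=O)C[CH:4](CC(=O)OC)[S:7][S@@:3](C)=[O:6]`

H4-O6 forms, H4-C4 breaks and S7-S3 breaks, and you can find each of them in the reaction as drawn: `COC(=O)C[CH:4](CC(=O)OC)[S:7][S@@:3](C)=[O:6]>>COC(=O)C[C:4](CC(=O)OC)=[S:7].C[S:3][OH:6]`. The step drawn here, read from left to right, is a syn elimination of a thiosulfinate over five centres, giving a thiocarbonyl compound and a sulfenic acid.

What stands on the left? One neutral molecule, and you can start reading it at C4. H4 is the single hydrogen on this carbon. Two identical arms hang on C4 as well, each a methylene group ending in a methyl ester group. S7 links C4 to a second sulfur atom, S3, which bears a methyl group and a double bond to the oxygen O6. The drawing marks S3 as a stereocentre.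

And on the right? Two neutral molecules. One is the thiocarbonyl compound `COC(=O)C[C:4](=[S:7])CC(=O)OC`, with a double bond between C4 and S7. The other is the sulfenic acid `C[S:3][OH:6]`, in which O6 stands between S3 and H4. The stereo mark at S3 is gone from this drawing.

What else changes in the drawing? C4-S7 rises to a double bond, and S3-O6 drops to a single bond. Each product holds one sulfur atom: S7 in the thiocarbonyl compound, S3 in the sulfenic acid.

How large is the ring at the transition state? Go through H4, C4, S7, S3 and O6 and you are back at H4: five atoms.

Both reaction energies are taken between the separate, relaxed molecules of the two sides, the reactant side's energy being taken off the product side's; throughout this class one molecule becomes two; a single level serves throughout, B3LYP-D3(BJ)/def2-SVP in the gas phase, for geometries and harmonic frequencies too; each species counts as an ideal gas at 1 atm, 298.15 K. For this step the calculation gives a reaction energy of 14.8 kcal/mol in electronic energy and of -1.0 kcal/mol in free energy: its correction is -15.8 kcal/mol. One molecule ends as two, so vibration has turned into free motion: the entropy term alone comes to -13.5 kcal/mol; the remaining -2.3 kcal/mol of the correction comes from zero-point energy and thermal enthalpy. Over all 8,144 computed steps in which one molecule becomes two, whatever their class, none larger than 24 non-hydrogen atoms, the median of the corrections is -15.1 kcal/mol and four in five fall between -17.1 kcal/mol and -13.3 kcal/mol; so a step of no known class is estimated by its electronic reaction energy less 15.1 kcal/mol, with 2.0 kcal/mol as the margin. That margin comes from the steps counted, most of which lose a small molecule, and does not hold for every class: many steps that split a molecule take off about 18 kcal/mol. Counting this class alone, 83 steps give a median correction of -14.2 kcal/mol, four in five between -15.4 kcal/mol and -13.5 kcal/mol; the step told here stands under that range. The class's rule gives a further step's reaction energy in free energy as its electronic reaction energy less 14.2 kcal/mol, give or take 1.2 kcal/mol, that range's farthest reach from its median; the two margins come from how far the corrections scatter; the error of the level itself is in neither. Worked on this step, the rule by the count of molecules gives -0.3 kcal/mol; computed: -1.0 kcal/mol; 0.7 kcal/mol apart, inside the count's margin of 2.0 kcal/mol. The class's rule, worked likewise: 14.8 kcal/mol less 14.2 kcal/mol gives 0.6 kcal/mol, 1.6 kcal/mol from the computed -1.0 kcal/mol, outside the class's margin of 1.2 kcal/mol; the nearer estimate is the coarser one. The def2-SVP basis is too small for the bonds of oxidised sulfur. On the same geometries the more reliable ωB97M-V/def2-TZVP gives this step an electronic reaction energy of +18.0 kcal/mol. In free energy that makes +2.2 kcal/mol, which is uphill, not downhill.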